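`CO[B:4](OC)[CH2:3]/[CH:5]=[CH:1]/C.[CH2:8]=[O:6]`

Let us put the bonds on the board. Two bonds have to be made: C1-C8 forms and B4-O6 forms. One bond has to go: C3-B4 breaks. The rest is a reshuffling of the drawn double bonds. C5-C3 rises to a double bond, C1-C5 drops to a single bond, and O6-C8 drops to a single bond.

The two partners are `CO[B:4](OC)[CH2:3]/[CH:5]=[CH:1]/C` and `[CH2:8]=[O:6]`, and what we are heading for is `CO[B:4](OC)[O:6][CH2:8][C@@H:1](C)[CH:5]=[CH2:3]`. We read the connectivity off the drawing. B4 carries two methoxy groups and the methylene C3. C3 is joined to C5, C5 is double-bonded to C1, and C1 bears a methyl group. The other molecule is only C8 and O6 with a double bond between them. If O6 goes to B4 and C8 goes to C1, we can walk round: B4, O6, C8, C1, C5, C3 and back to B4. At the saddle point the reacting atoms form a ring of six atoms, and the calculation finds it as a boat. That geometry, like the minima on both sides, was optimised at B3LYP-D3(BJ)/def2-SVP in the gas phase; every other level we look at is a single point on those same geometries.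

Now for what is open. How high is the climb to this saddle point? How much does that number move when we keep the functional and change the basis set? And how much when we keep the basis set and change the functional?

We fix our convention before any energy goes on the board: energies are given in electronic energy at B3LYP-D3(BJ)/def2-SVP in the gas phase, unless something else is named, and a barrier is counted from the separated molecules.

We take the shifts before the barriers themselves, and the change of basis set comes up now. The calculation gives that, set against B3LYP-D3(BJ)/def2-SVP, B3LYP-D3(BJ)/def2-TZVP//B3LYP-D3(BJ)/def2-SVP raises the barrier, counted from the separated molecules, by 5.6 kcal/mol, both in electronic energy in the gas phase.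

Then the change of functional. Here the calculation gives that, set against B3LYP-D3(BJ)/def2-SVP, PBE0-D3(BJ)/def2-SVP//B3LYP-D3(BJ)/def2-SVP lowers the barrier, counted from the separated molecules, by 2.8 kcal/mol, both in electronic energy in the gas phase.

Now we write the barriers side by side, in that order of levels. According to the calculation, with the saddle point and the minima on both sides kept as optimised at B3LYP-D3(BJ)/def2-SVP, the barrier in electronic energy above the separated molecules in the gas phase comes to 3.6 kcal/mol at B3LYP-D3(BJ)/def2-SVP, 9.2 kcal/mol at B3LYP-D3(BJ)/def2-TZVP and 0.8 kcal/mol at PBE0-D3(BJ)/def2-SVP.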